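`O=[C:4]([CH:6]=[N+:5]=[N-:2])[CH2:1]Cc1ccc(F)cc1`

You are looking at a carbonyl carbon, C4, that carries a methylene carbon, C1, on one side and a diazo-bearing carbon, C6, on the other: `O=[C:4]([CH:6]=[N+:5]=[N-:2])[CH2:1]Cc1ccc(F)cc1>>[N:2]#[N:5].O=[C:4]=[CH:6][CH2:1]Cc1ccc(F)cc1`. As drawn, from left to right, this step is a Wolff rearrangement. What stands on the left? One molecule, a diazo ketone: C6 bears one hydrogen and is joined to N5, and N5 is joined to the terminal N2, with a formal plus on N5 and a formal minus on N2. C1 opens a two-carbon chain that ends on a para-fluorophenyl ring. What stands on the right? Two molecules: dinitrogen, made of N5 and N2, and a ketene. In the ketene, C4 has two double bonds, one to oxygen and one to C6, and C6 bears its hydrogen and the chain. Which bonds are gone? C1-C4 breaks and C6-N5 breaks. Which bond is new? C1-C6 forms, as C1 passes from C4 to C6. C4-C6 rises to a double bond, and N5-N2 is drawn double on the left and triple on the right. No formal charge remains on the right. Only the level of the energy changes: the geometries are those of B3LYP-D3(BJ)/def2-SVP; a reaction energy is the difference between the separate, relaxed molecules of the two sides; the comparison is of electronic energies in the gas phase. From B3LYP/def2-SVP to B3LYP-D3(BJ)/def2-SVP this step's reaction energy goes from -23.0 kcal/mol to -20.7 kcal/mol; that is a shift of +2.3 kcal/mol. Over 110 counted steps of this class, the median shift is +3.0 kcal/mol and eight of ten fall between +2.1 kcal/mol and +3.8 kcal/mol; among those counted, this step lies inside that span. For a further step of this class, the estimate of the reaction energy at B3LYP-D3(BJ)/def2-SVP is the value at B3LYP/def2-SVP plus 3.0 kcal/mol, usually to within 0.9 kcal/mol, as far as that span reaches from the median; the margin tells how well the one level can stand in for the other in this class, not how accurate either is. This step by the rule: -23.0 kcal/mol plus 3.0 kcal/mol comes to -20.0 kcal/mol; the value computed at B3LYP-D3(BJ)/def2-SVP is -20.7 kcal/mol; the difference, 0.7 kcal/mol, is inside the margin.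

How often such an estimate holds was counted on some computed cases of the class; for further cases it may hold less often.

This step's reaction energy is better taken from ωB97M-V/def2-TZVP, which on the same geometries gives -31.8 kcal/mol.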